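`C[SiH:7](C)[CH2:3][C:4](c1ccc([N+](=O)[O-])cc1)=[O:9]>>C[SiH:7](C)[O:9][C:4](c1ccc([N+](=O)[O-])cc1)=[CH2:3]`

`C[SiH:7](C)[CH2:3][C:4](c1ccccc1)=[O:9]>>C[SiH:7](C)[O:9][C:4](c1ccccc1)=[CH2:3]`

Each of the two reactions drawn here, read from left to right, is a 1,3-shift of a silyl group from carbon to oxygen.

What stays the same in both reactions is the working end of the molecule. Each starting material is an aryl ketone with a dimethylsilyl group on the carbon next to the carbonyl. C3 is a methylene carrying silicon Si7, and it is bonded to the carbonyl carbon C4, which holds oxygen O9 and the benzene ring. Si7 carries two methyl groups and one hydrogen, and it keeps all three from start to finish. In the nitro member and the hydrogen member alike, the Si7-O9 bond forms and the Si7-C3 bond breaks. C4-O9 drops to a single bond, and C3-C4 rises to a double bond.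

One group is changed, and it sits on the ring. The hydrogen member has a plain phenyl ring on C4. The nitro member has a nitro group at the para position of that ring, straight across from the ring carbon bonded to C4. That group stands on no atom that gains or loses a bond, and on no atom next to one; it sits further off.

Each product is a silyl enol ether, with a terminal methylene at C3 and the silicon group on O9. The ring of each product is as it was in the starting ketone.

One set of geometries, from the gas phase, serves both media; a gap is called only where it is larger than 1.0 kcal/mol; the barriers are given in electronic energy, all of them at B3LYP-D3(BJ)/def2-SVP; for either member a barrier is the height above the reactant at its lowest located minimum.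

In the gas phase one finds a barrier of 33.8 kcal/mol for the nitro member and of 31.9 kcal/mol for the hydrogen member; between the two lies a gap of 1.9 kcal/mol, the hydrogen member being the lower.

In a conductor-like polarizable continuum model of acetonitrile the calculation gives 35.3 kcal/mol for the nitro member and 33.0 kcal/mol for the hydrogen member: the hydrogen member has the lower barrier, by 2.3 kcal/mol.

Between the gas phase and the conductor-like model of acetonitrile the two barriers move by +1.5 kcal/mol (the nitro member) and +1.1 kcal/mol (the hydrogen member); taken as the hydrogen member's barrier less the nitro member's, the gap is -1.9 kcal/mol in the gas phase and -2.3 kcal/mol in the conductor-like model of acetonitrile, a move of 0.4 kcal/mol.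

Taking the counted pairs of the class together, 196 pairs of 185 reactions, barriers move by 0.8 kcal/mol in the median, gaps by 0.5 kcal/mol, each taken without its sign; in eight of ten pairs the gap moves by 0.9 kcal/mol at most; of the 127 pairs whose gap is called in the gas phase, the order in the conductor-like model of acetonitrile is the same in 114, the reverse in none and too close to call in 13; this pair is among those counted.

For a further pair of this class, the gap in the conductor-like model of acetonitrile is usually found within 0.9 kcal/mol of the gap in the gas phase; a barrier by itself moves by 0.8 kcal/mol in the median, more than a gap (0.5 kcal/mol) but less than twice as far; the 0.9 kcal/mol comes from the spread of the gaps' moves and says nothing of the error of the continuum model.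

For this pair the gap's move is 0.4 kcal/mol: within the 0.9 kcal/mol that covers eight cases of ten; the pair's order holds: the hydrogen member has the lower barrier in the gas phase and in the conductor-like model of acetonitrile.

How often such an estimate holds was counted on some computed cases of the class; for further cases it may hold less often.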